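Which bonds change in this step, and how far apart do its two computed barriers lie? In the reaction as drawn, `C/[N:1]=[N+:5](\C)[N-:3]C(=O)C(F)(F)F.C/[CH:6]=[CH:7]/OC(F)(F)F>>C[N:1]1[N:5](C)[N:3](C(=O)C(F)(F)F)[C@H:6](C)[C@H:7]1OC(F)(F)F`, a methyl group sits on N1, a second methyl group sits on N5, and a trifluoroacetyl group sits on N3. At the other reacting pair, a methyl group and a hydrogen sit on C6, and a trifluoromethoxy group and a hydrogen sit on C7. As drawn, from left to right, this step is a 1,3-dipolar cycloaddition of an azimine to an alkene.

The azimine `C/[N:1]=[N+:5](\C)[N-:3]C(=O)C(F)(F)F` is an open chain of three nitrogens, N1, N5 and N3. N1 is doubly bonded to N5, N5 bears the formal positive charge, and N3, singly bonded to N5, bears the formal negative charge. The alkene `C/[CH:6]=[CH:7]/OC(F)(F)F` has its double bond between C6 and C7, with the methyl group and the trifluoromethoxy group trans across it. Its two ends differ: C6 bears a carbon substituent, C7 an oxygen substituent.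

The two ends of the nitrogen chain each meet one alkene carbon. N1 bonds to C7, the carbon with the oxygen, and N3 bonds to C6, the carbon with the methyl group. N1-C7 forms and N3-C6 forms in the same step. N1-N5 drops to a single bond, and C7-C6 drops to a single bond. The transition state is endo, and at it the reacting atoms form a ring of five atoms. Endo and exo go by the alkene's methyl group here, and not by its ether group.

The product `C[N:1]1[N:5](C)[N:3](C(=O)C(F)(F)F)[C@H:6](C)[C@H:7]1OC(F)(F)F` is a neutral five-membered ring of three adjacent nitrogens and two carbons, with both formal charges gone. N1 now bears its methyl group and C7, N3 its trifluoroacetyl group and C6, and C6 and C7 are stereocentres.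

Geometries from B3LYP-D3(BJ)/def2-SVP; on them electronic energies in the gas phase, barriers from the separated molecules. This step's barrier reads 18.8 kcal/mol at B3LYP/def2-SVP and 6.8 kcal/mol at B3LYP-D3(BJ)/def2-SVP, a move by -12.0 kcal/mol. Over 162 steps of the class, computed alike, that change has a median of -10.3 kcal/mol; its middle eight tenths run from -11.6 kcal/mol to -8.5 kcal/mol: this step lies under the lower end of that span. Add the class's median to a barrier at B3LYP/def2-SVP: in eight of ten or more of these steps the sum lay within 1.8 kcal/mol of the barrier at B3LYP-D3(BJ)/def2-SVP; on a next step of the class allow for as much. For this step the sum is 8.5 kcal/mol and the barrier at B3LYP-D3(BJ)/def2-SVP 6.8 kcal/mol: 1.7 kcal/mol apart, within the allowance; that allowance is the span's longer side: a step can lie beyond the nearer end of the span and within the allowance; without the median added the miss is 12.0 kcal/mol; this step is itself among the 162 steps counted. On the same geometries the more reliable ωB97M-V/def2-TZVP gives this step a barrier of 15.5 kcal/mol.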